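`CC(=O)[C:3]1=[C:2](C)[CH2:8][S:7](=O)(=O)[CH2:4]1>>CC(=O)[C:3]([C:2](C)=[CH2:8])=[CH2:4].O=[S:7]=O`

`COC(=O)[C:3]1=[C:2](C)[CH2:8][S:7](=O)(=O)[CH2:4]1>>COC(=O)[C:3]([C:2](C)=[CH2:8])=[CH2:4].O=[S:7]=O`

As drawn, from left to right, either reaction is a cheletropic loss of sulfur dioxide from a 3-sulfolene to a diene.

One group is the whole difference between the two drawings: the acetyl member carries an acetyl group on C3, and the methoxycarbonyl member carries a methoxycarbonyl group in that place. Both groups are bound to the ring through a carbonyl carbon; on that carbon the acetyl group has a methyl and the methoxycarbonyl group has a methoxy. Each starting material is a five-membered ring. Walking round it, C3 is double-bonded to C2, which bears a methyl; C2 is joined to the methylene C8, C8 to the sulfur S7 with its two oxygens, S7 to the methylene C4, and C4 back to C3. In both reactions two bonds break, C8-S7 and C4-S7, and S7 leaves with its oxygens. No atoms that were apart become bonded. C8-C2 rises to a double bond, C3-C4 rises to a double bond, and C2-C3 drops to a single bond. The changed group therefore sits on a reacting atom: C3 trades its double bond to C2 for one to C4, and it stands next to C4, which loses its bond to S7. The group's own bonds stay as drawn. The products are sulfur dioxide and an open-chain diene with methylene ends at C8 and C4.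

No lower barrier is named where the two lie within 1.0 kcal/mol; one set of geometries, from the gas phase, serves both media; electronic energy and the level B3LYP-D3(BJ)/def2-SVP hold for every barrier here; for either member a barrier is the height above the reactant at its lowest located minimum.

The barriers in the gas phase are 21.1 kcal/mol for the acetyl member and 22.4 kcal/mol for the methoxycarbonyl member: the two lie 1.3 kcal/mol apart, and the acetyl member has the lower barrier.

In a conductor-like polarizable continuum model of toluene the barrier is 22.4 kcal/mol for the acetyl member and 23.6 kcal/mol for the methoxycarbonyl member; the gap is 1.2 kcal/mol, and the lower barrier is the acetyl member's.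

The acetyl member's barrier moves by +1.3 kcal/mol from the gas phase to the conductor-like model of toluene, the methoxycarbonyl member's by +1.2 kcal/mol; the gap between the two, counted as the methoxycarbonyl member's barrier less the acetyl member's, changes from +1.3 kcal/mol to +1.2 kcal/mol, by 0.1 kcal/mol.

Among 397 counted pairs that 293 reactions of the class form, a barrier's move has a median size of 0.6 kcal/mol, a gap's move one of 0.4 kcal/mol, and eight of ten gaps move by no more than 0.8 kcal/mol; counted over the 225 pairs whose gap is called in the gas phase: the same order in the conductor-like model of toluene in 197, the other order in none, too close to call in 28; this pair is among those counted.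

With a further pair of the class in view, the estimate of the gap in the conductor-like model of toluene is the gap in the gas phase, to within 0.8 kcal/mol in eight cases of ten; a barrier by itself moves by 0.6 kcal/mol in the median, more than a gap (0.4 kcal/mol) but less than twice as far; none of these numbers says how accurate the continuum model is.

This pair's gap moves by 0.1 kcal/mol, within the 0.8 kcal/mol that eight of ten keep; and the order stands: the lower barrier is the acetyl member's in the gas phase and in the conductor-like model of toluene.

How often such an estimate holds was counted on some computed cases of the class; for further cases it may hold less often.

With the geometries unchanged, a better level, ωB97M-V/def2-TZVP, gives gas-phase barriers of 34.8 kcal/mol for the acetyl member and 36.1 kcal/mol for the methoxycarbonyl member.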